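`Cl[C:5]#[N+:3][O-:2].C1COC([C:6]#[N:7])O1`

When the group on C5 is varied across chloro, trifluoromethyl, bromo and methyl, which quantity goes along with the barrier, and how closely? The chloro member is drawn as `Cl[C:5]#[N+:3][O-:2].C1COC([C:6]#[N:7])O1>>Cl[c:5]1[n:3][o:2][c:6](C2OCCO2)[n:7]1`. Its first reactant, `[O-:2][N+:3]#[C:5]Cl`, is a chain of three atoms, C5, N3 and O2, with a triple bond between C5 and N3, a positive formal charge on N3 and a negative one on O2. The second reactant, `[N:7]#[C:6]C1OCCO1`, is the same in all four members: it has a triple bond between C6 and N7, and C6 is attached to a five-membered ring holding two oxygen atoms. The two ends of the chain add across that triple bond. Two bonds form, C5-N7 and O2-C6, and in every member the reacting atoms form a ring of five atoms at the transition state.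

What differs is one group, bonded directly to C5. The chloro group of `[O-:2][N+:3]#[C:5]Cl` is replaced by trifluoromethyl in `[O-:2][N+:3]#[C:5]C(F)(F)F`, by bromo in `[O-:2][N+:3]#[C:5]Br` and by methyl in `C[C:5]#[N+:3][O-:2]`. As drawn, the members fall into two groups: in the chloro and bromo members a halogen atom is bonded to C5, and in the trifluoromethyl and methyl members a carbon atom is. In both groups that atom stands one bond from C5 and three bonds from O2.

The setting, unless another is named: electronic energy, ωB97M-V/def2-TZVP//B3LYP-D3(BJ)/def2-SVP, the gas phase, with a barrier measured from the separated molecules. How high is the barrier in each member? For the four groups on C5 the calculation finds, in rising order of the barrier in electronic energy above the separated molecules at ωB97M-V/def2-TZVP//B3LYP-D3(BJ)/def2-SVP in the gas phase: the chloro member, 9.4 kcal/mol; the bromo member, 11.2 kcal/mol, and the methyl member, 11.7 kcal/mol, about the same; the trifluoromethyl member, 12.8 kcal/mol. The whole series spans a range of 3.4 kcal/mol between the lowest and the highest value of the barrier in electronic energy above the separated molecules at ωB97M-V/def2-TZVP//B3LYP-D3(BJ)/def2-SVP in the gas phase in the series.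

Which other quantity changes from member to member? The next questions concern the bonds, and bond orders are Wiberg bond orders in the IAO basis, at B3LYP-D3(BJ)/def2-SVP. Where on the path does the transition state stand? The transition state is early in all four members.

Two bonds form in the same step, and that raises the question of pace: how evenly do C5-N7 and O2-C6 change? In rising order of the synchronicity at the transition state: the trifluoromethyl member, 0.76; the chloro member, 0.89, and the bromo member, 0.90, and the methyl member, 0.94, about the same. Bond by bond, C5-N7 has made 26% of its change in bond order at the transition state of the trifluoromethyl member, and O2-C6 has made 16% of its change in bond order. And the other three members? At the transition state of the chloro member, C5-N7 and O2-C6 are about equally far along, at the transition state of the bromo member, C5-N7 and O2-C6 are about equally far along, and at the transition state of the methyl member, C5-N7 and O2-C6 are about equally far along.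

What is the distance across the new contact between O2 and C6? In rising order of the length of O2-C6 at the transition state: the methyl member, 2.14 Å; the bromo member, 2.19 Å, and the chloro member, 2.22 Å, about the same; the trifluoromethyl member, 2.33 Å.

The remaining quantity is the energy of the whole reaction, from the separate reactants to the closed ring. In rising order of the reaction energy in electronic energy between the separate, relaxed molecules of the two sides at ωB97M-V/def2-TZVP//B3LYP-D3(BJ)/def2-SVP in the gas phase: the chloro member, -70.4 kcal/mol; the bromo member, -67.0 kcal/mol; the trifluoromethyl member, -65.2 kcal/mol; the methyl member, -61.7 kcal/mol. Does the reaction energy go along with the barrier here?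

Among the four members, in four of the five pairs that differ in both, the lower barrier in electronic energy above the separated molecules at ωB97M-V/def2-TZVP//B3LYP-D3(BJ)/def2-SVP in the gas phase goes with the lower reaction energy between the separate, relaxed molecules of the two sides, in the other one with the higher.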